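`COc1ccccc1[C:5]1=[C:9](C)[CH2:7][C:1](=[O:8])[CH2:3]1`

C7-C1 and C3-C1 are the two bonds that have to break in `COc1ccccc1[C:5]1=[C:9](C)[CH2:7][C:1](=[O:8])[CH2:3]1>>COc1ccccc1[C:5]([C:9](C)=[CH2:7])=[CH2:3].[C-:1]#[O+:8]`. No bond forms between atoms that were apart; every other change is a change of bond order between atoms already joined. As drawn, from left to right, this step is a cheletropic loss of carbon monoxide from a cyclic ketone to a diene.

The starting material, `COc1ccccc1[C:5]1=[C:9](C)[CH2:7][C:1](=[O:8])[CH2:3]1`, is a five-membered ring built from C5, C9, C7, C1 and C3. C1 is the carbonyl carbon, double-bonded to O8, and it has a methylene carbon on each side: C7 on one side, C3 on the other. Across the ring from the carbonyl lies the ring's one carbon-carbon double bond, between C5 and C9. C5 carries a benzene ring with a methoxy group on the carbon next to the point of attachment. C9 carries a methyl group. C7 and C3 carry hydrogens alone, two each, and the benzene ring and its methoxy group stand outside the list of bonds that change.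

Breaking C7-C1 and C3-C1 takes C1 and O8 out of the ring as carbon monoxide, `[C-:1]#[O+:8]`, in which C1-O8 rises to a triple bond. In the same step, C7-C9 rises to a double bond, C5-C3 rises to a double bond, and C9-C5 drops to a single bond. The organic product, `[CH2:7]=[C:9](C)[C:5](=[CH2:3])c1ccccc1OC`, is an open-chain diene with two new methylene ends: C7 on C9 and C3 on C5.

On geometries from B3LYP-D3(BJ)/def2-SVP throughout: electronic energies in the gas phase, with barriers from the reactant at its lowest located minimum. Between B3LYP/def2-SVP and B3LYP-D3(BJ)/def2-SVP this step's barrier moves by -2.1 kcal/mol: from 58.3 kcal/mol to 56.2 kcal/mol. Its class, 378 steps computed alike, has a median of -1.1 kcal/mol for that change, with eight of ten from -1.8 kcal/mol to -0.6 kcal/mol: this step lies under the lower end of that span. For a next step of this class computed alike: add the class's median to the barrier at B3LYP/def2-SVP and allow for 0.7 kcal/mol: so near the sum came to the barrier at B3LYP-D3(BJ)/def2-SVP in eight of ten or more of these steps. For this step the sum did not come within the allowance: 57.2 kcal/mol, 1.0 kcal/mol from its barrier at B3LYP-D3(BJ)/def2-SVP.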